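I start with what is drawn. The ketene `O=[C:9]=[CH:8]Br` carries bromine on C8, and C9 is its central carbon. The aldehyde comes in two forms, `CCC[CH:3]=[O:2]` and `FC(F)[CH:3]=[O:2]`. C3 is its carbonyl carbon and O2 its oxygen. Two bonds form, C8-C3 and C9-O2. C8-C9 and C3-O2 each drop to a single bond. The product `CCC[C@H:3]1[O:2][C:9](=O)[C@@H:8]1Br` has a four-membered ring. The one change is the group on C3: propyl in one member, difluoromethyl in the other. That group stands on an atom that gains a bond. Its first carbon is two bonds from O2.

The forecaster reasoned that O2 would lead the step with its attack on C9. The forecaster argued that the two fluorines would pull electron density away from O2 and weaken that attack. It reasoned that the propyl group would raise the donor power of O2. The forecaster expected the propyl member to have the lower barrier and the difluoromethyl member the higher one. The forecaster assumed that the fluorine effect would be weakened by the one saturated carbon in between, and it guessed a figure for the gap.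

Unless something else is named, an energy here is an electronic energy at ωB97M-V/def2-TZVP on geometries from B3LYP-D3(BJ)/def2-SVP in the gas phase, and a barrier is counted from the separated molecules. The blind forecast that the propyl member would have the lower barrier does not hold: the barrier in electronic energy above the separated molecules at ωB97M-V/def2-TZVP//B3LYP-D3(BJ)/def2-SVP in the gas phase for the difluoromethyl member, 17.3 kcal/mol, is lower than that for the propyl member, 18.7 kcal/mol. On the size of the gap, the blind forecast of 3.0 kcal/mol for the gap by which the propyl member would lie below the other, both barriers taken in electronic energy above the separated molecules at ωB97M-V/def2-TZVP//B3LYP-D3(BJ)/def2-SVP in the gas phase, came out 4.4 kcal/mol too large.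

In the calculation, the barrier in electronic energy above the separated molecules at ωB97M-V/def2-TZVP//B3LYP-D3(BJ)/def2-SVP in the gas phase of the propyl member lies 1.4 kcal/mol above that of the difluoromethyl member. The same pair can be read on the geometries' own level. The barrier in electronic energy above the separated molecules at B3LYP-D3(BJ)/def2-SVP in the gas phase for the propyl member, 14.5 kcal/mol, is higher than that for the difluoromethyl member, 13.2 kcal/mol.

Now I step inside the two transition states. I need a yardstick for that. By bond order is meant the Wiberg bond order in the IAO basis, by charge the IAO charge, at B3LYP-D3(BJ)/def2-SVP. The transition state is early in both members.

The group sits on C3. I begin with the bond that reaches C3. The share of its change in bond order that C8-C3 has made at the transition state of the propyl member, 27%, is smaller than that at the transition state of the difluoromethyl member, 35%. Then I turn to the bond at O2. The share of its change in bond order that C9-O2 has made at the transition state of the propyl member, 49%, is larger than that at the transition state of the difluoromethyl member, 27%. By this measure, the guess that O2 would lead with its attack on C9 holds for the propyl member but not for the difluoromethyl member, where C8-C3 is ahead.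

Where does the step end? The reaction energy in electronic energy between the separate, relaxed molecules of the two sides at ωB97M-V/def2-TZVP//B3LYP-D3(BJ)/def2-SVP in the gas phase for the propyl member, -36.8 kcal/mol, is higher than that for the difluoromethyl member, -40.2 kcal/mol.

I go to the charges now, atom by atom. C3 carries the group. The charge on C3 at the transition state of the propyl member, 0.23 e, is more positive than that at the transition state of the difluoromethyl member, 0.19 e. Its new neighbour is C8. The charge on C8 at the transition state of the propyl member, -0.40 e, is more negative than that at the transition state of the difluoromethyl member, -0.36 e. C9 comes next. The charge on C9 at the transition state of the propyl member, 0.44 e, is more negative than that at the transition state of the difluoromethyl member, 0.48 e. That leaves O2. The charge on O2 at the transition state of the propyl member, -0.33 e, is more positive than that at the transition state of the difluoromethyl member, -0.45 e.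

Does the charge on O2 go along with the barrier in this pair?

In this pair the lower barrier in electronic energy above the separated molecules at ωB97M-V/def2-TZVP//B3LYP-D3(BJ)/def2-SVP in the gas phase goes with the more negative charge on O2 at the transition state.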